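`C[SiH2:5][CH2:1]/[CH:6]=[CH:9]/C#N>>C[SiH2:5][C@H:9](C#N)[CH:6]=[CH2:1]`

`C[SiH2:5][CH2:1]/[CH:6]=[CH:9]/c1ccc(F)cc1>>C[SiH2:5][C@H:9](c1ccc(F)cc1)[CH:6]=[CH2:1]`

The pair shown is made of two reactions of a single class: from left to right as drawn, a 1,3-silyl shift of an allylsilane each time.

One group separates the two reactions: C9 carries a cyano group in the cyano member and a 4-fluorophenyl group in the 4-fluorophenyl member. On the left-hand side of each reaction, Si5 carries a methyl group and is bonded to C1, a methylene carbon. C1 is singly bonded to C6, and C6 is doubly bonded to C9. On the right-hand side, Si5 is bonded to C9, and C1 has become a methylene end doubly bonded to C6. In both reactions the right-hand side has the new Si5-C9 bond, and the Si5-C1 bond is lost. C6-C9 drops to a single bond, and C1-C6 rises to a double bond. The varied group stands directly on C9 on both sides, so it sits on an atom whose bonds change. On the left-hand side, C9 has no bond to silicon, and three bonds lie between C9 and Si5. On the right-hand side, the varied group and Si5 share C9, which carries four different substituents: hydrogen, Si5, C6 and the varied group. In the 4-fluorophenyl member, a ring carbon makes the link to C9, and the fluorine stands at the ring position opposite that link.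

Two reaction energies within 1.0 kcal/mol of each other are too close to call; otherwise the more negative one is named as the lower; a reaction energy is, for both members, the difference between the reactant and the product, each at its lowest located minimum, left-hand side subtracted from right-hand side; the same structures, those optimised in the gas phase, are used in both media; neither the kind of energy nor the level changes: each number is an electronic reaction energy at B3LYP-D3(BJ)/def2-SVP.

The cyano member's reaction energy in the gas phase amounts to 4.9 kcal/mol, the 4-fluorophenyl member's to 6.2 kcal/mol; the difference comes to 1.3 kcal/mol, and the lower value belongs to the cyano member.

Taken in a conductor-like polarizable continuum model of toluene, the reaction energy is 5.1 kcal/mol in the cyano member's case and 6.1 kcal/mol in the 4-fluorophenyl member's: a difference of 1.0 kcal/mol, too close to call.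

The difference, the 4-fluorophenyl member's reaction energy less the cyano member's, is what a formal exchange would cost or give: the 4-fluorophenyl member's reaction forwards together with the cyano member's backwards.

The shifts from the gas phase to the conductor-like model of toluene are +0.2 kcal/mol (the cyano member) and -0.1 kcal/mol (the 4-fluorophenyl member); the difference was +1.3 kcal/mol and becomes +1.0 kcal/mol: a change of 0.3 kcal/mol.

For 241 pairs from 183 reactions of the class, 0.1 kcal/mol is the median size of a difference's change, 0.1 kcal/mol that of a reaction energy's shift; in eight pairs out of ten the change is 0.3 kcal/mol or less; of 133 pairs with a lower member in the gas phase, that member is still the lower in the conductor-like model of toluene in 127, the other one in none, and the call is too close in 6; that count includes this pair.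

For a pair of the class that was not counted, take the difference in the conductor-like model of toluene to be its value in the gas phase: within 0.3 kcal/mol of that value eight times out of ten; the lower member stays the lower in 127 of 133 pairs that can be ranked; single reaction energies are shifted no more than differences in this class: 0.1 kcal/mol against 0.1 kcal/mol in the median; the 0.3 kcal/mol reflects how the differences scatter, not how accurate the continuum model is.

This pair: a change of 0.3 kcal/mol in the difference, within the 0.3 kcal/mol that covers eight pairs in ten; and a ranking is possible in the gas phase (the cyano member lower) but not in the conductor-like model of toluene.

How often such an estimate holds was counted on some computed cases of the class; for further cases it may hold less often.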